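`[CH:1]#[N+:8][NH-:7].C/[CH:5]=[CH:3]\CO`

What has to be made here, and what has to give way? Two bonds form: C1-C3 and N7-C5. The first partner is `[CH:1]#[N+:8][NH-:7]`, a chain of three heavy atoms in which C1 is drawn with a triple bond to N8, N8 bears a formal positive charge and N7 a formal negative one. The second is `C/[CH:5]=[CH:3]\CO`, an alkene whose double bond joins C3 and C5; C5 bears a methyl group and C3 a hydroxymethyl group. The product `C[C@@H:5]1[NH:7][N:8]=[CH:1][C@@H:3]1CO` is a ring of five atoms. In it C3-C5 drops to a single bond, and C1-N8 is drawn as a double bond where a triple bond stood. The reacting atoms C1, N8, N7, C5 and C3 form a ring of five atoms at the transition state.

A drawing tells which bonds change. It is silent on everything else, and a sceptic has to ask. Does the path pass through an intermediate? Where on the path does the transition state lie? How long are the two new bonds at a given point, and how much bonding do they hold there? How high is the barrier, and does a second level of theory give the same height?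

Before any count of bonding is quoted, its meaning has to be fixed: the bond orders are of Wiberg's kind, in the IAO basis. Before any energy is quoted, its convention has to be fixed as well: the level is B3LYP-D3(BJ)/def2-SVP in the gas phase and the energies are given in electronic energy, unless something else is named; a barrier is counted from the complex of the two partners.

The matter of an intermediate comes up at once, and the computed path settles it: the path runs in one stage.

Now to the reactant end of the path. What to look at there are the two gaps between the partners, from C1 to C3 and from N7 to C5, and the energy that goes with them. The calculation finds that at 24% of the stretch of the path in which the bonds change the electronic energy at B3LYP-D3(BJ)/def2-SVP in the gas phase is 12.0 kcal/mol above the complex of the two partners, with C1-C3 at 2.36 Å (bond order 0.20), N7-C5 at 2.50 Å (0.15).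

Where is the top? On the computed path the transition state lies at 32% of the stretch of the path in which the bonds change. Its position can also be weighed by the bonds themselves: judged by how far the bond changes have come, the transition state is early.

How high is it? The saddle point stands at a barrier in electronic energy above the complex of the two partners at B3LYP-D3(BJ)/def2-SVP in the gas phase that comes to 12.6 kcal/mol. A sceptic asks for a second opinion on one geometry, and the single-point energy yields a barrier in electronic energy above the complex of the two partners at ωB97M-V/def2-TZVP//B3LYP-D3(BJ)/def2-SVP in the gas phase that comes to 14.4 kcal/mol.

Next, each new bond has its own mark on the way. For the carbon-carbon bond, C1-C3 is half changed at 46% of the stretch of the path in which the bonds change. For the nitrogen-carbon bond, N7-C5 is half changed at 56% of that stretch.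

What remains is the product end. The same two distances are the thing to inspect again, along with the energy relative to the complex. Toward the ring, at 75% of the stretch of the path in which the bonds change the electronic energy at B3LYP-D3(BJ)/def2-SVP in the gas phase is 16.4 kcal/mol below the complex of the two partners, with C1-C3 at 1.69 Å (bond order 0.87), N7-C5 at 2.02 Å (0.70).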